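`CC[N:4]=[N+:8]=[N-:3].N#C[C:6]#[C:9]C#N>>CC[n:4]1[n:8][n:3][c:9](C#N)[c:6]1C#N`

`N#Cc1cccc([N:4]=[N+:8]=[N-:3])c1.N#C[C:6]#[C:9]C#N>>N#Cc1cccc(-[n:4]2[n:8][n:3][c:9](C#N)[c:6]2C#N)c1`

The pair shown is made of two reactions of a single class: each time, from left to right as drawn, a 1,3-dipolar cycloaddition of an azide to an alkyne.

The ethyl member and the 3-cyanophenyl member start from the same alkyne, in which C6 and C9 are joined by a triple bond and each carries a cyano group, and in both the partner of that alkyne has the azide chain N4, N8, N3. The left-hand side of each reaction holds two separate molecules, the azide and the alkyne, with a positive formal charge on N8 and a negative one on N3. The right-hand side holds one molecule, with a five-membered ring built from N4, N8, N3, C9 and C6 and no formal charges. It has two bonds that the left-hand side lacks: N4-C6 forms, and N3-C9 forms. No connection between atoms is cut, yet the triple bond between C6 and C9 and the azide chain with its charges are gone as drawn, and those atoms are now joined by ring bonds.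

The one group that is changed stands on N4. In the ethyl member it is an ethyl group, bound through its methylene carbon. In the 3-cyanophenyl member it is a benzene ring bound through one ring carbon, with a cyano group on a ring carbon separated from that point of attachment by one other ring carbon. On each side of both reactions this group sits directly on N4, one of the atoms whose bonds change, and in the 3-cyanophenyl member its own cyano group stands outside the five-membered ring.

Which member has the lower, that is the more negative, reaction energy is said only for differences above 1.0 kcal/mol; the structures of reactants and products were optimised once, at B3LYP-D3(BJ)/def2-SVP, and both levels use them; gas phase and electronic energy are common to the four reaction energies; a reaction energy is, for both members, the difference between the separate, relaxed molecules of the two sides, left-hand side subtracted from right-hand side.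

The ethyl member has a reaction energy of -65.2 kcal/mol at B3LYP/def2-SVP, the 3-cyanophenyl member one of -56.0 kcal/mol; the difference comes to 9.2 kcal/mol, and the lower value belongs to the ethyl member.

For the reaction energy at B3LYP-D3(BJ)/def2-SVP the calculation returns -71.6 kcal/mol for the ethyl member and -63.2 kcal/mol for the 3-cyanophenyl member; the two differ by 8.4 kcal/mol, with the ethyl member the lower.

The difference, the 3-cyanophenyl member's reaction energy less the ethyl member's, is itself a reaction energy: that of a formal exchange, the 3-cyanophenyl member's reaction run forwards and the ethyl member's run backwards.

The ethyl member's reaction energy shifts by -6.4 kcal/mol between B3LYP/def2-SVP and B3LYP-D3(BJ)/def2-SVP; the 3-cyanophenyl member's shifts by -7.2 kcal/mol; the difference was +9.2 kcal/mol and becomes +8.4 kcal/mol: a change of 0.8 kcal/mol.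

For 697 counted pairs from 504 reactions of the class, signs aside, the median is 6.4 kcal/mol for a reaction energy's shift and 0.5 kcal/mol for a difference's change, and 1.0 kcal/mol bounds the change in eight pairs out of ten; 446 pairs can be ranked at B3LYP/def2-SVP, and at B3LYP-D3(BJ)/def2-SVP the ranking is unchanged in 388, reversed in 4 and lost, as too close, in 54; the pairs counted for the class include this pair.

Given a further pair from this class, no correction is applied: the difference at B3LYP/def2-SVP is taken over at B3LYP-D3(BJ)/def2-SVP, and eight times out of ten that misses by 1.0 kcal/mol or less; of the 446 ranked pairs the ranking survives in 388; for a single reaction energy the median shift is 6.4 kcal/mol: at least twice a difference's 0.5 kcal/mol; the counts compare one setting with the other and give no verdict on either level.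

This pair: a change of 0.8 kcal/mol in the difference, within the 1.0 kcal/mol that covers eight pairs in ten; at B3LYP/def2-SVP as at B3LYP-D3(BJ)/def2-SVP, the lower reaction energy belongs to the ethyl member.

How often such an estimate holds was counted on some computed cases of the class; for further cases it may hold less often.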